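How high is the barrier of this step? Turn to the drawing and read off what sits on the metal: `CC1=CC(=O)C([C@@]2(C)CC[C:7](=[O:4])C2(C)C)=CC1=O.[IrH+:3]1<-2<-3<-4<-5(<-[c]6(C)[c]2([c]5(C)[c]3(C)[c-]64C)C)<-[NH:5](CC[O:6]1)C>>CC1=CC(=O)C([C@@]2(C)CC[C@@H:7]([OH:4])C2(C)C)=CC1=O.[Ir+:3]<-1<-2<-3<-45(<-[c]6(C)[c]4(C)[c]3(C)[c]1(C)[c-]62C)[N:5](CC[O:6]5)C`. What happens here is the reduction of a carbonyl group by an iridium hydride and the amine bound beside it. In the starting complex Ir3 holds pentamethylcyclopentadienyl and an amino alkoxide. Ir3 also carries H3, N5 carries H5 and a methyl group, and an ethylene bridge joins N5 to O6 in a ring with the metal. The partner is a cyclopentanone with C7 doubly bonded to O4; beside C7 stands a dimethyl carbon, and the next ring carbon holds a methyl group and a methylated quinone ring. Behind the energies and coordinates stands the neural network potential OrbMol v2. The whole is neutral, as the charges drawn on the metal and on its ring cancel. The two molecules form one complex at the start and at the end. As the drawing has it, C7-H3 and O4-H5 form while Ir3-H3 and N5-H5 break.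

The forecaster had the structures, the type of step, the method and a remark on the start, and no number. The forecaster took the metal for a saturated, electron-rich hydride, with the methylated ring and the alkoxide arm pushing density onto Ir3 and leaving H3 strongly hydridic. It held the amine proton H5 on N5 to be acidified by the metal and hydrogen-bonded to O4 from the outset, in an outer-sphere arrangement where the ketone stayed off the metal. The forecaster judged that the plain ring carbonyl, the quaternary carbon beside C7 and the bulky ring on iridium argued for a taller barrier, while the pre-formed hydrogen bond and the strong hydride push argued against one. It pictured a concerted but asynchronous transfer, with the hydride leading and the proton following cheaply once O4 gained charge. The amido alkoxide product had donation from nitrogen and oxygen into iridium and the new alcohol's hydrogen bond to help it, yet losing the iridium hydride and the amine donor bond seemed to cost a little beyond what the new bonds repaid, which made the step mildly uphill. From a mildly uphill step, the forecaster reasoned, a somewhat late saddle point followed.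

What did the calculation find? OrbMol v2 aims to copy ωB97M-V/def2-TZVPD, and a small network taught at this level on like steps corrected the electronic energies. Zero-point energy is missing from the electronic energies, and a hydrogen moves in this step. Gas-phase electronic energy is meant, counted from the starting form. The step needs a climb of 20.4 kcal/mol to the saddle point. The start is one located arrangement of the partners, in one conformer, which need not be the lowest. For the barrier the forecast stood at 11.0 kcal/mol, 9.4 kcal/mol too low. The step ends 4.8 kcal/mol above its start, which leaves a return barrier of 15.6 kcal/mol. The forecast of 4.0 kcal/mol for the end minus the start ended up 0.8 kcal/mol too low.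

Now take the bonds in turn. Where is the hydride at the top? The hydride still bridges metal and carbon at the saddle point, nearer to carbon, while the proton is on the move. Ir3-H3 moves from 1.60 Å in the starting form to 1.89 Å at the top of the barrier. The guess for Ir3-H3 in the transition structure, 1.74 Å, came out 0.15 Å too short. C7-H3 goes from 1.22 Å at the top of the barrier to 1.10 Å in the final form. On C7-H3 in the transition structure the forecaster said 1.52 Å, which is 0.30 Å too long. And the proton? N5-H5 is 1.02 Å in the starting form and 1.16 Å at the top of the barrier. The saddle-point length of O4-H5 is left out, as the method fixes it less well. In the final form O4-H5 comes to 0.98 Å. What becomes of the carbonyl? O4-C7 moves from 1.21 Å through 1.33 Å at the top of the barrier to 1.42 Å. How do the moving atoms line up? The angle Ir3-H3-C7 measures 152° at the top of the barrier, and the angle N5-H5-O4 is 170° at the top of the barrier. What of the metal's own ligand bonds? Ir3-N5 is 2.16 Å in the starting form, 2.10 Å at the top of the barrier and 1.96 Å in the final form, while Ir3-O6 goes from 2.06 Å in the starting form to 2.02 Å at the top of the barrier and to 1.96 Å in the final form.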